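Here is the job on one drawing, `CC[C:8]#[N+:4][N-:7]C.c1coc([C:6]#[N:2])n1>>CC[c:8]1[n:4][n:7](C)[c:6](-c2ncco2)[n:2]1`: C8-N2 has to form and N7-C6 has to form. No bond is drawn as breaking outright. The triple bonds C8-N4 and N2-C6 end up as ring bonds in the product.

One partner, `CC[C:8]#[N+:4][N-:7]C`, is the same in all five members. It is a three-atom chain of C8, N4 and N7, with a formal plus charge on N4 and a formal minus charge on N7. An ethyl group sits on C8 and a methyl group on N7. The other partner, `c1coc([C:6]#[N:2])n1`, brings a cyano group, with C6 triple-bonded to N2. The two ends of the chain reach for the two ends of the cyano group: C8 goes to N2 and N7 goes to C6. The product, `CC[c:8]1[n:2][c:6](-c2ncco2)[n:7](C)[n:4]1`, carries a five-membered ring with three nitrogens and two carbons. Walking round that ring gives C8, N2, C6, N7 and N4. The ethyl group stays on C8 and the methyl group stays on N7. The group on C6 ends up between N2 and N7, on the ring atom next to the one with the methyl group.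

What changes from member to member? The group on C6 and nothing else. It sits one bond away from a reacting atom, and in every member it is joined to C6 through a carbon. The five cyano partners are `[N:2]#[C:6]c1ncco1` with the oxazol-2-yl group, `[N:2]#[C:6]C(F)(F)F` with the trifluoromethyl group, `[N:2]#[C:6]C1OCCO1` with the 1,3-dioxolan-2-yl group, `CCC[C:6]#[N:2]` with the propyl group and `COC[C:6]#[N:2]` with the methoxymethyl group. Two of these groups are rings, the oxazol-2-yl and the 1,3-dioxolan-2-yl, and the other three have no ring. They can also be sorted by what sits on the carbon attached to C6. In the oxazol-2-yl group that carbon carries a ring nitrogen and a ring oxygen, and in the trifluoromethyl group three fluorines. In the 1,3-dioxolan-2-yl group it carries two oxygens, in the propyl group carbon and hydrogen alone, and in the methoxymethyl group one oxygen.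

Anyone choosing a cyano partner wants to ask three things of this series. How high is the climb for each one? Which other quantity moves along with that climb? And where in the reacting atoms does the difference show?

The ground rules for the energies come now: the level is ωB97M-V/def2-TZVP//B3LYP-D3(BJ)/def2-SVP in the gas phase and the energies are given in electronic energy, unless something else is named; a barrier is counted from the separated molecules. In the calculation the five members line up in rising order of the barrier in electronic energy above the separated molecules at ωB97M-V/def2-TZVP//B3LYP-D3(BJ)/def2-SVP in the gas phase: the trifluoromethyl member, -1.6 kcal/mol; the 1,3-dioxolan-2-yl member, 2.6 kcal/mol, and the oxazol-2-yl member, 2.8 kcal/mol, and the methoxymethyl member, 3.6 kcal/mol, about the same; the propyl member, 6.8 kcal/mol. The series spans a range of 8.4 kcal/mol between the lowest and the highest value of the barrier in electronic energy above the separated molecules at ωB97M-V/def2-TZVP//B3LYP-D3(BJ)/def2-SVP in the gas phase in the series.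

Next comes the energy change of the whole step, from the two partners to the finished ring. The computed values run in rising order of the reaction energy in electronic energy between the separate, relaxed molecules of the two sides at ωB97M-V/def2-TZVP//B3LYP-D3(BJ)/def2-SVP in the gas phase: the trifluoromethyl member, -96.8 kcal/mol; the oxazol-2-yl member, -94.6 kcal/mol; the 1,3-dioxolan-2-yl member, -91.6 kcal/mol; the methoxymethyl member, -90.0 kcal/mol; the propyl member, -86.1 kcal/mol.

Does the reaction energy go along with the barrier here?

Among the five members, in every pair that differs in both, the lower barrier in electronic energy above the separated molecules at ωB97M-V/def2-TZVP//B3LYP-D3(BJ)/def2-SVP in the gas phase goes with the lower reaction energy between the separate, relaxed molecules of the two sides.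

Now to the transition state itself, where the two new bonds are still being made. For the charges and for any talk of how far a bond has come, by bond order is meant the Wiberg bond order in the IAO basis, by charge the IAO charge, at B3LYP-D3(BJ)/def2-SVP. How far along the path does that point lie? The transition state is early in all five members.

Take C8-N2, the bond from the ethyl-bearing carbon to the cyano nitrogen. The optimised structures line up in rising order of the length of C8-N2 at the transition state: the propyl member, 2.17 Å, and the methoxymethyl member, 2.19 Å, about the same; the 1,3-dioxolan-2-yl member, 2.27 Å; the oxazol-2-yl member, 2.34 Å; the trifluoromethyl member, 2.40 Å.

Does the C8-N2 distance at the transition state go along with the barrier?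

Among the five members, in every pair that differs in both, the lower barrier in electronic energy above the separated molecules at ωB97M-V/def2-TZVP//B3LYP-D3(BJ)/def2-SVP in the gas phase goes with the longer C8-N2 distance at the transition state; in one further pair the barrier differs though that distance does not.

The other new bond, N7-C6, joins the methyl-bearing nitrogen to the cyano carbon. How do the two lengths compare inside each structure? For two of the members, N7-C6 at the transition state of the oxazol-2-yl member, 2.21 Å, is shorter than C8-N2, 2.34 Å, and N7-C6 at the transition state of the trifluoromethyl member, 2.15 Å, is shorter than C8-N2, 2.40 Å. For the remaining three, the question of how far each bond has come can be put as well. N7-C6 at the transition state of the 1,3-dioxolan-2-yl member, 2.19 Å, is shorter than C8-N2, 2.27 Å, and N7-C6 and C8-N2 are about equally far along at the transition state of the 1,3-dioxolan-2-yl member. N7-C6 at the transition state of the propyl member, 2.26 Å, is longer than C8-N2, 2.17 Å, and at the transition state of the propyl member, C8-N2 and N7-C6 are about equally far along. N7-C6 at the transition state of the methoxymethyl member, 2.24 Å, is longer than C8-N2, 2.19 Å, and at the transition state of the methoxymethyl member, C8-N2 and N7-C6 are about equally far along.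

That leaves the atom carrying the group that varies, C6. The calculation puts a charge of 0.11 e on C6 at the transition state of the oxazol-2-yl member and a charge of 0.07 e on C6 at the transition state of the trifluoromethyl member. Next to those stand a charge of 0.09 e on C6 at the transition state of the 1,3-dioxolan-2-yl member and a charge of 0.15 e on C6 at the transition state of the propyl member. Beside them comes a charge of 0.12 e on C6 at the transition state of the methoxymethyl member.

Does the charge on C6 at the transition state go along with the barrier?

Among the five members, in every pair that differs in both, the lower barrier in electronic energy above the separated molecules at ωB97M-V/def2-TZVP//B3LYP-D3(BJ)/def2-SVP in the gas phase goes with the less positive charge on C6 at the transition state; in one further pair the barrier differs though that charge does not.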